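Question: for the fragmentation `[H]/[N:5]=[CH:2]/[N:9](C)[NH:6][NH2:8]>>C/[N:9]=[CH:2]\[NH2:5].[H]/[N:8]=[N:6]\[H]`, what does a reader of the bare structures forecast for the barrier, for the two bonds to the moving hydrogen and for the look of the transition state, and what does the calculation give?

The forecaster thought of a retro-ene fragmentation on seeing the structures. The drawn structures set the frame. In `[H]/[N:5]=[CH:2]/[N:9](C)[NH:6][NH2:8]` the hydrogen H8 stands on the terminal nitrogen N8, and the chain runs from N8 through N6, N9 and C2 to the imine nitrogen N5. N5-H8 forms, H8-N8 breaks and N9-N6 breaks, and the products are `C/[N:9]=[CH:2]\[NH2:5]` and `[H]/[N:8]=[N:6]\[H]`. The reacting atoms form a ring of six atoms at the transition state.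

The forecaster reasoned that a single bond between two nitrogens with neighbouring lone pairs is weak. It reasoned that the new pi bond between N6 and N8 should repay much of the cost of the cleavage. The barrier was therefore expected to lie below that of the carbon analogues of this fragmentation. On the geometry, the forecaster assumed that the motion of the hydrogen would lead in a transfer of this kind. The bond from H8 to N8 should then be stretched moderately at the saddle point, and the bond from H8 to N5 should be somewhat longer than it. The forecaster pictured the hydrogen roughly midway between its two nitrogens. The transition state was expected to be central.

Now to the calculation, beginning with the geometry around the hydrogen. H8 starts with H8-N8 at 1.02 Å at the reactant end of the path, and the optimised saddle point has H8-N8 at 1.12 Å at the transition state. On this breaking bond, the forecast of 1.25 Å for H8-N8 came out 0.13 Å too long, which counts as a hit. The other side of the hydrogen is the contact to the imine nitrogen, and there the saddle point shows N5-H8 at 1.54 Å, against N5-H8 at 1.01 Å at the product end of the path. The blind forecast of 1.36 Å for N5-H8 at the transition state came out 0.18 Å too short. The third bond of the ring to ask about joins the two fragments: it goes from N9-N6 at 1.40 Å at the reactant end of the path to N9-N6 at 2.31 Å at the transition state.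

The next question is how high the saddle point lies. A word on conventions: barriers are counted from the minimum at the reactant end of the path; unless something else is named they are given in electronic energy, in the gas phase, at B3LYP-D3(BJ)/def2-SVP. The climb comes out as a 37.1 kcal/mol barrier in electronic energy above the minimum at the reactant end of the path at B3LYP-D3(BJ)/def2-SVP in the gas phase. As to that height, the blind forecast of 31.0 kcal/mol for the barrier in electronic energy above the minimum at the reactant end of the path at B3LYP-D3(BJ)/def2-SVP in the gas phase came out 6.1 kcal/mol too low. The two ends of the path are separated by a -0.4 kcal/mol reaction energy in electronic energy between the minima at the two ends of the path at B3LYP-D3(BJ)/def2-SVP in the gas phase.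

What remains is how far each bond has come at the top. Here by bond order is meant the Wiberg bond order in the IAO basis, by charge the IAO charge. For the bond between the fragments, N9-N6 has covered 74% of the way to its product bond order at the transition state. For the two bonds of the hydrogen, H8-N8 has covered 30% of the way to its product bond order, and N5-H8 has covered 27% of the way to its product bond order. The forecast that the motion of the hydrogen would lead does not hold: the cleavage of N9-N6 is ahead of it. Over the set, the three forming and breaking bonds have made 44% of their change in bond order on average. Regarding the place of the saddle point on the path, the blind forecast that the transition state would be central holds: this is a central transition state. On the same geometries the more reliable ωB97M-V/def2-TZVP gives this step a barrier of 44.1 kcal/mol.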